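Start with `CC(C)/[CH:9]=[S+:5]/[O-:3]`: C9 carries an isopropyl group and one hydrogen, and a double bond joins it to S5. S5 has the formal positive charge and holds O3, the formally negative end. The other partner is `Fc1ccccc1[CH:6]=[CH2:2]`, where C6 carries the ortho-fluorophenyl ring and C2 is a methylene end. The whole change as drawn is `CC(C)/[CH:9]=[S+:5]/[O-:3].Fc1ccccc1[CH:6]=[CH2:2]>>CC(C)[C@@H:9]1[S:5][O:3][C@@H:6](c2ccccc2F)[CH2:2]1`. The new bonds are C9-C2 and O3-C6, and they close a five-membered ring of C9, S5, O3, C6 and C2. C9-S5 drops to a single bond. C2-C6 drops to a single bond too. As drawn, from left to right, this step is a 1,3-dipolar cycloaddition of a sulfine (a thiocarbonyl oxide) to an alkene.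

How high should the climb be, judging from these structures alone? The forecaster judged the sulfine a modest dipole and the styrene a modest dipolarophile, and it expected a moderate barrier. And what about the energy of the whole step? The forecaster reasoned that two new single bonds would replace a carbon-carbon pi bond and a weak carbon-sulfur pi bond. It expected the product to keep a weak sulfur-oxygen single bond. The forecaster concluded that the step should be clearly exothermic.

One convention comes before any energy: unless something else is named, an energy here is an electronic energy at ωB97M-V/def2-TZVP on geometries from B3LYP-D3(BJ)/def2-SVP in the gas phase, and a barrier is counted from the separated molecules. The transition state computed for this step is the exo one; the endo one lies lower in energy. The climb to the saddle point comes out as a 17.5 kcal/mol barrier in electronic energy above the separated molecules at ωB97M-V/def2-TZVP//B3LYP-D3(BJ)/def2-SVP in the gas phase. The blind forecast of 17.0 kcal/mol for the barrier in electronic energy above the separated molecules at ωB97M-V/def2-TZVP//B3LYP-D3(BJ)/def2-SVP in the gas phase was 0.5 kcal/mol too low, which counts as a hit.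

Same structures, other methods: what does each one give for this saddle point? With the saddle point and the minima on both sides kept as optimised at B3LYP-D3(BJ)/def2-SVP, the barrier in electronic energy above the separated molecules in the gas phase comes to 5.4 kcal/mol at B3LYP-D3(BJ)/def2-SVP, 15.2 kcal/mol at B3LYP/6-31G(d), 13.1 kcal/mol at PBE0-D3(BJ)/def2-TZVP, 19.4 kcal/mol at ωB97X-D/def2-TZVP and 17.5 kcal/mol at ωB97M-V/def2-TZVP. Three shifts against the level that made the geometries go into these notes. Going from B3LYP-D3(BJ)/def2-SVP to B3LYP/6-31G(d)//B3LYP-D3(BJ)/def2-SVP, in electronic energy in the gas phase, raises the barrier, counted from the separated molecules, by 9.8 kcal/mol. Next, going from B3LYP-D3(BJ)/def2-SVP to PBE0-D3(BJ)/def2-TZVP//B3LYP-D3(BJ)/def2-SVP, in electronic energy in the gas phase, raises the barrier, counted from the separated molecules, by 7.7 kcal/mol. Third, going from B3LYP-D3(BJ)/def2-SVP to ωB97X-D/def2-TZVP//B3LYP-D3(BJ)/def2-SVP, in electronic energy in the gas phase, raises the barrier, counted from the separated molecules, by 14.0 kcal/mol.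

Continuum solvent comes last, with two models for each of two solvents. Going from the gas phase to a conductor-like polarizable continuum model of acetonitrile at B3LYP-D3(BJ)/def2-SVP, in electronic energy, raises the barrier, counted from the separated molecules, by 1.8 kcal/mol. With the second model of that solvent, going from the gas phase to the SMD (solvation model based on density) continuum model of acetonitrile at B3LYP-D3(BJ)/def2-SVP, in electronic energy, raises the barrier, counted from the separated molecules, by 1.6 kcal/mol. For the other solvent, going from the gas phase to a conductor-like polarizable continuum model of toluene at B3LYP-D3(BJ)/def2-SVP, in electronic energy, moves the barrier, counted from the separated molecules, by 1.0 kcal/mol, which counts as about the same. With its second model, going from the gas phase to the SMD (solvation model based on density) continuum model of toluene at B3LYP-D3(BJ)/def2-SVP, in electronic energy, raises the barrier, counted from the separated molecules, by 1.3 kcal/mol.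

Now to where the step leads. The path closes with a reaction energy of -26.7 kcal/mol in electronic energy between the minima at the two ends of the path at ωB97M-V/def2-TZVP//B3LYP-D3(BJ)/def2-SVP in the gas phase. The same path shows a reaction energy of -30.2 kcal/mol in electronic energy between the minima at the two ends of the path at B3LYP-D3(BJ)/def2-SVP in the gas phase. The separate molecules give a reaction energy of -36.5 kcal/mol in electronic energy between the separate, relaxed molecules of the two sides at ωB97M-V/def2-TZVP//B3LYP-D3(BJ)/def2-SVP in the gas phase. The blind forecast of -31.0 kcal/mol for the reaction energy in electronic energy between the separate, relaxed molecules of the two sides at ωB97M-V/def2-TZVP//B3LYP-D3(BJ)/def2-SVP in the gas phase was 5.5 kcal/mol too high.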